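`CS(=O)(=O)[N:9]=[N+:7]=[N-:6].C[C:5]#[C:1]c1cccc(C#N)c1`

Two bonds have to be made, N9-C1 and N6-C5, and in the drawn structures none has to be broken: every atom of both reactants is still present in the product. The links between N9 and N7 and between N7 and N6, double bonds as drawn in the azide, and the link between C1 and C5, a triple bond as drawn in the alkyne, all stay in the product as aromatic ring bonds of reduced order.

The azide is methanesulfonyl azide, `CS(=O)(=O)[N:9]=[N+:7]=[N-:6]`. Its three nitrogens form an open chain, N9, N7, N6. N9 is bonded to the sulfur of the methanesulfonyl group, a sulfur that also carries two oxygens and a methyl group. N7, in the middle, bears a formal positive charge, and N6, at the end of the chain, bears a formal negative charge.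

The alkyne, `C[C:5]#[C:1]c1cccc(C#N)c1`, is internal, with no hydrogen on either alkyne carbon. C5 bears a methyl group. C1 bears a benzene ring, and that ring carries a cyano group meta to the alkyne.

Both molecules have two different ends, and the reaction as drawn joins them in one orientation, with the sulfonyl-bearing nitrogen on the aryl-bearing carbon. The product is `CS(=O)(=O)[n:9]1[n:7][n:6][c:5](C)[c:1]1-c1cccc(C#N)c1`, a triazole with a five-membered ring that runs N9, N7, N6, C5, C1 and closes back on N9. It has no formal charges. The methanesulfonyl group now sits on ring atom N9, and the cyanophenyl group on its neighbour C1, so these two groups stand on adjacent ring atoms. The methyl group sits on C5, next to N6. N7 carries no substituent, nor does N6. The cyano group stays on the benzene ring, meta to the new triazole.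

56 reactions that we have computed ourselves make up a card of this reaction's class: each, as drawn, a 1,3-dipolar cycloaddition of an azide to an alkyne, each with a path that joins its two ends; all of them pair an azide with an internal alkyne or ethyne. The level is ωB97M-V/def2-TZVP//B3LYP-D3(BJ)/def2-SVP in the gas phase, the energies are electronic, and a barrier counts from the separated molecules. From 15.1 kcal/mol to 21.6 kcal/mol run the middle eight tenths of the card's barriers; the median of all is 20.0 kcal/mol. The card's test on itself: each member is left out in turn and given the median of the others; the mean absolute error is 2.0 kcal/mol, and 75% of the estimates lie within two kcal/mol. This reaction's own estimate, made without it, is 19.9 kcal/mol. Calculated, the barrier is 21.2 kcal/mol. This barrier lies inside the span in which eight of ten of the card's barriers lie. The estimate missed by 1.3 kcal/mol, too low; that is smaller than the card's mean error of 2.0 kcal/mol. At the saddle point, N9-C1: between 2.15 Å and 2.30 Å in eight of ten of the card's reactions, 2.23 Å by the card's estimate, 2.26 Å in the calculation; N6-C5: between 2.12 Å and 2.25 Å in eight of ten of the card's reactions, 2.16 Å by the card's estimate, 2.08 Å in the calculation. By how far its bonds have changed, this is an early transition state.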